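What does putting a 2-fluorophenyl group in place of a propyl group on the imine nitrogen do to a double hydrogen transfer from an amine-borane?

Here is the step as drawn for the propyl member: `C1CC1[NH2+:4][BH3-:6].CCC[N:5]=[CH2:3]>>C1CC1[NH:4][BH2:6].CCC[NH:5][CH3:3]`. The amine-borane `[BH3-:6][NH2+:4]C1CC1` carries a cyclopropyl ring on N4, and it meets the imine `[CH2:3]=[N:5]CCC`. Reading the drawing, H4 moves from N4 to N5, and H6 moves from B6 to C3. Two bonds form, H4-N5 and H6-C3, and two break, H4-N4 and B6-H6, while C3-N5 drops to a single bond. The 2-fluorophenyl member swaps the imine for `[CH2:3]=[N:5]c1ccccc1F`, and the amine-borane stays as it was. The swapped group sits directly on N5, an atom that gains a bond in this step. C3 is its neighbour, and N4 and B6 belong to the other molecule.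

Does a change on N5 reach the barrier at all? Does it touch only the bond at N5, or also the bonds at C3, N4 and B6? And where does each reaction end?

Take the barrier. The level is ωB97M-V/def2-TZVP//B3LYP-D3(BJ)/def2-SVP in the gas phase, the energies are given in electronic energy and a barrier is counted from the separated molecules, unless something else is named. In the calculation, from the 2-fluorophenyl member to the propyl member the barrier in electronic energy above the separated molecules at ωB97M-V/def2-TZVP//B3LYP-D3(BJ)/def2-SVP in the gas phase goes up by 6.1 kcal/mol, from 5.9 kcal/mol to 12.0 kcal/mol.

Next come the two transition states, one bond at a time. Bond orders are Wiberg bond orders in the IAO basis and charges are IAO charges, at B3LYP-D3(BJ)/def2-SVP. The transition state is early in both members.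

Begin at N5, the atom carrying the change. H4 is on its way there from N4. How long is H4-N5 in each member? H4-N5 at the transition state of the 2-fluorophenyl member, 1.51 Å, is longer than that bond at the transition state of the propyl member, 1.36 Å. The same hydrogen still has its old bond to N4. What does H4-N4 measure? H4-N4 at the transition state of the propyl member, 1.22 Å, is longer than that bond at the transition state of the 2-fluorophenyl member, 1.13 Å. How do these two bonds compare within each member? At the transition state of the 2-fluorophenyl member, H4-N4 and H4-N5 are about equally far along, and at the transition state of the propyl member, H4-N4 and H4-N5 are about equally far along.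

Now C3, the neighbour of N5, which picks up H6 from B6. How long is H6-C3? H6-C3 at the transition state of the 2-fluorophenyl member, 1.42 Å, is shorter than that bond at the transition state of the propyl member, 1.50 Å. At the transition state of the 2-fluorophenyl member, H6-C3 is further along than H4-N5, and H6-C3 is further along than H4-N4 at the transition state of the 2-fluorophenyl member. H6-C3 and H4-N5 are about equally far along at the transition state of the propyl member, and at the transition state of the propyl member, H6-C3 and H4-N4 are about equally far along.

That leaves B6-H6, the bond that gives up H6. B6-H6 and H6-C3 are about equally far along at the transition state of the 2-fluorophenyl member, and B6-H6 and H6-C3 are about equally far along at the transition state of the propyl member. At the transition state of the 2-fluorophenyl member, H4-N5 is less advanced than B6-H6, and at the transition state of the 2-fluorophenyl member, H4-N4 is less advanced than B6-H6. Across the pair, the two members are about the same in the B6-H6 distance, the charge on H4, the charge on C3 and the charge on N5, all at the transition state. At the boron end, the charge on B6 at the transition state of the propyl member, -0.23 e, is more negative than that at the transition state of the 2-fluorophenyl member, -0.19 e.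

Where does each reaction end? The reaction energy in electronic energy between the separate, relaxed molecules of the two sides at ωB97M-V/def2-TZVP//B3LYP-D3(BJ)/def2-SVP in the gas phase for the propyl member, -29.7 kcal/mol, is higher than that for the 2-fluorophenyl member, -35.9 kcal/mol.

Does the H6-C3 distance at the transition state go along with the barrier here?

In this pair the lower barrier in electronic energy above the separated molecules at ωB97M-V/def2-TZVP//B3LYP-D3(BJ)/def2-SVP in the gas phase goes with the shorter H6-C3 distance at the transition state.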